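What exactly is "the barrier" of this step, when one saddle point seems to carry several numbers?

Let us begin with the drawing and with what sits on the reacting atoms: `C/[CH:5]=[CH:4]\[CH:9]=[CH2:1].COC(OC)[CH:3]=[O:6]>>COC(OC)[C@@H:3]1[CH2:1][CH:9]=[CH:4][C@@H:5](C)[O:6]1`. In the first molecule, C5 carries a methyl group, and C1 is the methylene end of the chain C1, C9, C4, C5. In the second molecule, C3 is an aldehyde carbon, double-bonded to O6 and carrying a dimethoxymethyl group. In the drawn product, C1-C3 and C5-O6 are the new bonds, and they close a ring of six atoms. C9-C4 rises to a double bond, while C1-C9, C4-C5 and C3-O6 each drop to a single bond. The transition state here is the endo one.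

As drawn, from left to right, this step is a hetero-Diels-Alder reaction of a diene with a heterodienophile.

From the structures alone, the forecaster reasoned that the carbonyl group would be a weak partner for the diene. The forecaster expected the dimethoxymethyl group to withdraw electrons mildly and to offer no conjugating acceptor. The methyl group on C5 was expected to add a little to the barrier. For the energy of the whole step, the forecaster reasoned that turning a carbonyl pi bond into a carbon-oxygen single bond would yield less than turning an alkene pi bond. The forecaster expected the step to release less energy than an all-carbon analogue would.

Before we compare numbers, we need one convention: unless the sentence names something else, read every energy as electronic energy at ωB97M-V/def2-TZVP on geometries from B3LYP-D3(BJ)/def2-SVP in the gas phase and every barrier as measured from the separated molecules. On that footing, the calculation gives a barrier of 25.1 kcal/mol at ωB97M-V/def2-TZVP//B3LYP-D3(BJ)/def2-SVP in the gas phase, in electronic energy, above the separated molecules. The blind forecast of 27.0 kcal/mol for the barrier in electronic energy above the separated molecules at ωB97M-V/def2-TZVP//B3LYP-D3(BJ)/def2-SVP in the gas phase turned out 1.9 kcal/mol too high, which counts as a hit.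

Now keep the same saddle point and change the kind of energy, one rung at a time. With zero-point energy included, the calculation arrives at a barrier of 27.3 kcal/mol at ωB97M-V/def2-TZVP//B3LYP-D3(BJ)/def2-SVP in the gas phase, in electronic energy with zero-point energy, above the separated molecules. Enthalpy comes next, with a barrier of 26.3 kcal/mol at ωB97M-V/def2-TZVP//B3LYP-D3(BJ)/def2-SVP in the gas phase, in enthalpy, above the separated molecules.

The free energy of activation is the free energy of the saddle point minus that of the reactants, each taken in a chosen standard state. Here the step has a barrier of 41.0 kcal/mol at ωB97M-V/def2-TZVP//B3LYP-D3(BJ)/def2-SVP in the gas phase, in free energy (harmonic, 1 atm), above the separated molecules. With the low modes treated after Grimme, the entry becomes a barrier of 41.6 kcal/mol at ωB97M-V/def2-TZVP//B3LYP-D3(BJ)/def2-SVP in the gas phase, in free energy (low modes after Grimme, 1 atm), above the separated molecules. The other standard state brings a barrier of 39.1 kcal/mol at ωB97M-V/def2-TZVP//B3LYP-D3(BJ)/def2-SVP in the gas phase, in free energy (harmonic, 1 M), above the separated molecules. Its counterpart with the Grimme treatment is a barrier of 39.7 kcal/mol at ωB97M-V/def2-TZVP//B3LYP-D3(BJ)/def2-SVP in the gas phase, in free energy (low modes after Grimme, 1 M), above the separated molecules.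

Each of these is a correct answer, provided its kind of energy is named with it. The method is the other thing we can vary. The barrier in electronic energy above the separated molecules in the gas phase, always with the saddle point and the minima on both sides as optimised at B3LYP-D3(BJ)/def2-SVP, comes to 19.4 kcal/mol at B3LYP-D3(BJ)/def2-SVP, 27.4 kcal/mol at B3LYP/6-31G(d), 25.2 kcal/mol at ωB97X-D/6-311+G(d,p) and 25.1 kcal/mol at ωB97M-V/def2-TZVP. Two of these levels can be set directly beside the one that produced the geometries. Set against B3LYP-D3(BJ)/def2-SVP, B3LYP/6-31G(d)//B3LYP-D3(BJ)/def2-SVP raises the barrier, counted from the separated molecules, by 8.0 kcal/mol; both barriers are in electronic energy in the gas phase. Set against B3LYP-D3(BJ)/def2-SVP, ωB97X-D/6-311+G(d,p)//B3LYP-D3(BJ)/def2-SVP raises the barrier, counted from the separated molecules, by 5.8 kcal/mol; both barriers are in electronic energy in the gas phase.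

That leaves the question of where the step leads. The calculation finds a reaction energy of -30.8 kcal/mol at ωB97M-V/def2-TZVP//B3LYP-D3(BJ)/def2-SVP in the gas phase, in electronic energy, between the minima at the two ends of the path. The geometry's own level has a reaction energy of -28.1 kcal/mol at B3LYP-D3(BJ)/def2-SVP in the gas phase, in electronic energy, between the minima at the two ends of the path. The step also shows a reaction energy of -33.6 kcal/mol at ωB97M-V/def2-TZVP//B3LYP-D3(BJ)/def2-SVP in the gas phase, in electronic energy, between the separate, relaxed molecules of the two sides. The blind forecast of -18.0 kcal/mol for the reaction energy in electronic energy between the separate, relaxed molecules of the two sides at ωB97M-V/def2-TZVP//B3LYP-D3(BJ)/def2-SVP in the gas phase turned out 15.6 kcal/mol too high.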